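`C[SiH:7](C)[CH2:6]/[CH:1]=[CH:9]/Oc1ccccc1`

A: Si7-C9 and Si7-C6 are the bonds at stake in `C[SiH:7](C)[CH2:6]/[CH:1]=[CH:9]/Oc1ccccc1>>C[SiH:7](C)[C@H:9](Oc1ccccc1)[CH:1]=[CH2:6]`. Si7-C9 forms and Si7-C6 breaks. The step drawn here, read from left to right, is a 1,3-silyl shift of an allylsilane.

B: What sits on those atoms?

A: Si7 carries two methyl groups and a hydrogen, and it takes all three along. C6 is a methylene group in the reactant and the terminal methylene of a vinyl group in the product. C9 bears the phenoxy oxygen and a hydrogen in both structures. C1 links C6 to C9 and stays unbonded to silicon on both sides of the drawing.

B: And the carbon chain between them?

A: C6-C1 rises to a double bond and C1-C9 drops to a single bond.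

B: So silicon moves from one end of a three-carbon unit to the other. Is there an intermediate along the way?

A: The path runs in one stage.

B: How long are the two silicon-carbon bonds at the transition state?

A: The optimised structure has lengths of 2.36 Å for Si7-C9 and 2.40 Å for Si7-C6 at the transition state. For comparison, the end points have Si7-C6 measuring 1.91 Å at the reactant end of the path and Si7-C9 measuring 1.93 Å at the product end of the path.

B: How far has each of them come in bond order?

A: By bond order is meant the Wiberg bond order in the IAO basis, by charge the IAO charge, at B3LYP-D3(BJ)/def2-SVP. With that meaning, Si7-C9 has made 28% of its change in bond order at the transition state, and Si7-C6 has made 77% of its change in bond order.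

B: Which of the two stands further along?

A: At the transition state, Si7-C6 is further along than Si7-C9.

B: Where does the saddle point lie between reactant and product?

A: On average the two forming and breaking bonds stand at 52% of their change in bond order at the transition state, and the saddle point is central.

B: What has become of the carbon chain at that point?

A: The calculation has a bond order of 1.29 for C6-C1 at the transition state alongside a bond order of 1.27 for C1-C9.

B: Does the charge on the migrating silicon shift on the way there?

A: Side by side stand Si7 with a charge of 0.96 e at the reactant end of the path and Si7 with a charge of 1.04 e at the transition state. At the receiving carbon, the pair is C9 with a charge of 0.03 e at the reactant end of the path and C9 with a charge of -0.09 e at the transition state.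

B: How high is the climb?

A: Barriers are counted from the minimum at the reactant end of the path; unless something else is named they are given in free energy (harmonic, 1 atm), in the gas phase, at ωB97M-V/def2-TZVP//B3LYP-D3(BJ)/def2-SVP. The calculation gives a barrier in free energy (harmonic, 1 atm) above the minimum at the reactant end of the path at ωB97M-V/def2-TZVP//B3LYP-D3(BJ)/def2-SVP in the gas phase that comes to 52.1 kcal/mol.

B: Does a continuum around the molecule move that barrier?

A: Going from the gas phase to the SMD (solvation model based on density) continuum model of acetonitrile at B3LYP-D3(BJ)/def2-SVP, in electronic energy, moves the barrier, counted from the reactant at its lowest located minimum, by 0.9 kcal/mol, which counts as about the same.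

B: Where does the step end?

A: The computed path closes with a reaction energy in free energy (harmonic, 1 atm) between the minima at the two ends of the path at ωB97M-V/def2-TZVP//B3LYP-D3(BJ)/def2-SVP in the gas phase that comes to 7.5 kcal/mol.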